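Let us put both molecules on the board and read them slowly. The first is `CC(=O)[C:6]#[N+:8][O-:4]`. Its reacting atoms are C6, N8 and O4 in a row; C6 carries an acetyl group, N8 is drawn with a positive formal charge and O4 with a negative one. The second is `C[C:1](C)=[CH:9]C=O`. Here C1 bears two methyl groups, and C9 bears one hydrogen and the aldehyde group. In the product, `CC(=O)[C:6]1=[N:8][O:4][C:1](C)(C)[C@H:9]1C=O`, all five labelled atoms belong to one ring, and C9 has become a stereocentre.

Now we list what has to happen. C6-C9 forms. O4-C1 forms. C6-N8, drawn triple at the start, ends as a double bond, and C9-C1 drops to a single bond. At the transition state the reacting atoms form a ring of five atoms. The acetyl group ends up next to the aldehyde-bearing carbon, and the oxygen ends up on the carbon with the two methyl groups.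

What do we want to know? How long are the two new bonds at a point near the start of the stretch, and what has been paid in energy there? Where on the path does the transition state lie? How high is the barrier? Does the path have one stage or several? And what do the two new bonds look like close to the product end?

Two conventions go up in the corner of the board. For all that comes next, by bond order is meant the Wiberg bond order in the IAO basis. And for the heights, energies are given in electronic energy at B3LYP-D3(BJ)/def2-SVP in the gas phase, unless something else is named, and a barrier is counted from the complex of the two partners.

We begin at the reactant end and look at the two gaps, from C6 across to C9 and from O4 across to C1. In the computed path, 26% into the stretch of the path in which the bonds change, the electronic energy at B3LYP-D3(BJ)/def2-SVP in the gas phase stands at 15.0 kcal/mol above the complex of the two partners; C6-C9 is 2.34 Å long (bond order 0.18), O4-C1 is 2.33 Å long (0.16).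

Next we ask for the top itself. According to the calculation, the transition state comes at 36% of the stretch of the path in which the bonds change. In terms of the bonds, judged by how far the bond changes have come, the transition state is early. For the height of that top we have a barrier in electronic energy above the complex of the two partners at B3LYP-D3(BJ)/def2-SVP in the gas phase that comes to 16.0 kcal/mol. Beside it we write the value from single points on the same geometries, a barrier in electronic energy above the complex of the two partners at ωB97M-V/def2-TZVP//B3LYP-D3(BJ)/def2-SVP in the gas phase that comes to 18.4 kcal/mol.

As for the shape of the whole journey, along the path the bonds change in one stage. For each new bond we can also mark its midpoint on the board. For the carbon-carbon bond, C6-C9 reaches half of its change at 50% of the stretch of the path in which the bonds change. For the carbon-oxygen bond, O4-C1 reaches half of its change at 56% of that stretch.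

Then we move on to the product end and look at the same two contacts once again, now as edges of the ring. There, 96% into the stretch of the path in which the bonds change, the electronic energy at B3LYP-D3(BJ)/def2-SVP in the gas phase stands at 18.6 kcal/mol below the complex of the two partners; C6-C9 is 1.60 Å long (bond order 0.92), O4-C1 is 1.63 Å long (0.78).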